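On seeing `[CH3:1][OH:3].CC(=O)OC[C:6](C(F)(F)F)=[O:7]>>[CH2:1]=[O:3].CC(=O)OC[C@@H:6](C(F)(F)F)[OH:7]`, the forecaster thought of the trifluoromethyl group beside C6 and of what it would do to the carbonyl group. The step drawn here, read from left to right, is an uncatalysed transfer of two hydrogens from an alcohol to a carbonyl group. Partner A is `[CH3:1][OH:3]`, which bears C1, O3, H3 and H1, and partner B is `CC(=O)OC[C:6](=[O:7])C(F)(F)F`, which bears C6 and O7. In partner A, C1 bears O3 and H1, and O3 bears H3. In partner B, C6 carries the trifluoromethyl group, a methylene group that links it to the ester group, and the doubly bonded O7. Read from the drawing, H1 passes from C1 to C6, and H3 passes from O3 to O7. H1-C6 and H3-O7 form, while H1-C1 and O3-H3 break. C1-O3 rises to a double bond and C6-O7 drops to a single bond. On the right-hand side stand `C=O` and `CC(=O)OC[C@H](O)C(F)(F)F`.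

The forecaster reasoned that the trifluoromethyl group would strongly withdraw electron density, which would make C6 a very good acceptor for H1. It reasoned that the same group should make O7 a poorer acceptor for H3 than an ordinary carbonyl oxygen. The forecaster argued that the methylene group bearing the ester group would add a little further withdrawal. The forecaster judged that partner A would be a weak donor of H1 since C1 would offer no stabilizing substituent. The forecaster expected the fluorinated group to lower the barrier relative to an unactivated ketone. It reasoned that a cyclic double transfer of hydrogen would still have to pay for stretching two strong bonds at once. From these opposing effects the forecaster inferred a figure for the barrier. The forecaster expected H3 to sit between the two oxygens and closer to O3 since O7 would be a reluctant acceptor, and it guessed a length for each of the two bonds to H3. It expected H1 to stand near the middle of the stretch between C1 and C6. With both hydrogens near the middle of their journeys and a reaction close to balance in energy, the forecaster concluded that the transition state would be central.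

The calculation takes over from here: what follows is electronic energy at ωB97M-V/def2-TZVP on geometries from B3LYP-D3(BJ)/def2-SVP in the gas phase wherever nothing else is named, with each barrier counted from the separated molecules. A saddle point separates the two sides, with a single imaginary frequency of 1370i cm-1, and the path has a single stage. On the frontier orbitals of the two molecules, the gap from the HOMO of partner A to the LUMO of partner B at B3LYP-D3(BJ)/def2-SVP, 5.4 eV, is smaller than the gap from the HOMO of partner B to the LUMO of partner A at B3LYP-D3(BJ)/def2-SVP, 9.4 eV.

How high is the climb? The bookkeeping of distortion and interaction comes first: the 40.2 kcal/mol of electronic energy to distort partner A, the 16.9 kcal/mol of electronic energy to distort partner B and the electronic interaction energy of -41.4 kcal/mol between them add up to the barrier of 15.7 kcal/mol in electronic energy above the separated molecules at B3LYP-D3(BJ)/def2-SVP in the gas phase. The figure for the step as a whole is a 25.4 kcal/mol barrier in electronic energy above the separated molecules at ωB97M-V/def2-TZVP//B3LYP-D3(BJ)/def2-SVP in the gas phase. The blind forecast of 36.0 kcal/mol for the barrier in electronic energy above the separated molecules at ωB97M-V/def2-TZVP//B3LYP-D3(BJ)/def2-SVP in the gas phase lies 10.6 kcal/mol over the calculated value.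

Attention now turns to the hydrogen that travels between the oxygens. On the side of O3, the path runs from O3-H3 at 0.97 Å at the reactant end of the path to O3-H3 at 1.14 Å at the transition state. The forecast of 1.15 Å for O3-H3 is 0.01 Å longer than the calculated value and counts as a hit. On the side of O7, the optimised structures have H3-O7 at 0.98 Å at the product end of the path, against H3-O7 at 1.26 Å at the transition state. The forecast of 1.30 Å for H3-O7 is 0.04 Å longer than the calculated value and counts as a hit. For the other hydrogen, H1, the saddle point shows H1-C1 at 1.35 Å and H1-C6 at 1.33 Å.

How far has each bond come at this point? Bond orders are Wiberg bond orders in the IAO basis and charges are IAO charges, at B3LYP-D3(BJ)/def2-SVP. For the two bonds that form, the bond order of H1-C6 at the transition state, 0.47, is larger than that of H3-O7, 0.37. For the two that break, the bond order of H1-C1 at the transition state, 0.45, and that of O3-H3, 0.50, are about the same. The two carbon-oxygen bonds show a bond order of 1.32 for C1-O3 at the transition state and a bond order of 1.33 for C6-O7. On the charge of the two molecules, partner A has given up 0.29 e of charge at the transition state, and partner B has taken up 0.29 e of charge at the transition state. Around H1, at the transition state, H1-C1 and H1-C6 are about equally far along. Around H3, at the transition state, H3-O7 and O3-H3 are about equally far along. Over all four bonds, on average the four forming and breaking bonds stand at 48% of their change in bond order at the transition state, and the calculation assigns a synchronicity of 0.95 at the transition state. The blind forecast that the transition state would be central holds: this is a central transition state.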